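Start at the reactant end of the path, with every bond of both molecules still as drawn on the left of this scheme: `CC(=O)[C:4]#[N+:1][O-:6].C[C:2](C)=[S:7]>>CC(=O)[C:4]1=[N:1][O:6][C:2](C)(C)[S:7]1`. One molecule is `CC(=O)[C:4]#[N+:1][O-:6]`: C4 is triply bonded to N1, N1 carries a formal positive charge, and O6, bonded to N1, carries a formal negative charge. The other is `C[C:2](C)=[S:7]`, in which C2 is doubly bonded to S7. The step drawn here, read from left to right, is a 1,3-dipolar cycloaddition of a nitrile oxide to a thiocarbonyl group.

What I look at on a scheme like this is what sits on the reacting atoms. C4 carries an acetyl group, so a ketone carbonyl carbon is bonded directly to it, and that acetyl group stands unchanged on the right of the scheme. C2 carries two methyl groups, and they also stand unchanged on the right. N1, O6 and S7 carry no substituent of their own: on the left, N1 is bonded to C4 and O6 alone, O6 to N1 alone, and S7 to C2 alone. No hydrogen sits on any of the reacting atoms.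

Now the bonds. C4-S7 forms, joining the carbon of the nitrile oxide to the sulfur of the thiocarbonyl group. O6-C2 forms, joining the oxygen of the nitrile oxide to the thiocarbonyl carbon. Every atom on the left is also on the right, and the two molecules become one, `CC(=O)[C:4]1=[N:1][O:6][C:2](C)(C)[S:7]1`. In that product C4-N1 drops to a double bond and S7-C2 drops to a single bond. N1-O6 is drawn as a single bond on both sides, and in the product N1 and O6 carry no formal charge. Going round the product's ring from C4, the atoms run N1, O6, C2, S7 and back to C4. C4 now holds the acetyl group, N1 and S7, while C2 holds its two methyl groups, O6 and S7. At the saddle point the reacting atoms C4, N1, O6, C2 and S7 form a ring of five atoms.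

Counted from the complex of the two partners, the energies are electronic, at B3LYP-D3(BJ)/def2-SVP in the gas phase; how far a bond has come is measured by the share made of its change in Wiberg bond order from end to end of the path. The step has a barrier of 7.7 kcal/mol and a reaction energy of -30.4 kcal/mol. The saddle point has C4-S7 at 2.45 Å (bond order 0.28) and O6-C2 at 2.35 Å (bond order 0.20). There the two forming bonds have come 24% of their way on the mean; in its class, 64 steps computed alike, the median is 23% and eight of ten lie between 18% and 24%: this step lies at the upper edge of that span, within a point of its end. Up to a reaction energy of -35.4 kcal/mol, their median, these steps make up the more downhill half, with saddle points at a median of 20%; the other half at 24%: in this class the bonds have come less far at the saddle points of the more downhill steps; this step is of the less downhill half. Its class beside two others computed alike, in the order of their median reaction energies; each gives that median and the median of how far the bonds have come at the saddle points: this step's class, 64 steps: -35.4 kcal/mol, 23%; a hetero-Diels-Alder reaction of a heterodiene with an alkene, 153 steps: -28.7 kcal/mol, 36%; a loss of carbon dioxide from a 1,3,4-oxathiazol-2-one to a nitrile sulfide, 201 steps: +8.4 kcal/mol, 62%. In this step's class the bonds have come within 5 points of the class's median in eight of ten or more of the steps: so much to allow for on a next step of the class; less far the more downhill that next step is. On the same geometries the more reliable ωB97M-V/def2-TZVP gives this step a reaction energy of -39.7 kcal/mol. At ωB97M-V/def2-TZVP the median reaction energy for this step's class would be about -45 kcal/mol in place of -35.4 kcal/mol. At ωB97M-V/def2-TZVP the median reaction energy for the loss of carbon dioxide from a 1,3,4-oxathiazol-2-one to a nitrile sulfide would be about +17 kcal/mol in place of +8.4 kcal/mol.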